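Which bonds are different on the two sides of `CCC[N+:8]([BH3-:1])=[CH2:5]>>CCC[N:8]([BH2:1])[CH3:5]`, and what does that do to the atoms around N8?

Start with the groups as drawn on the left. A propyl chain sits on N8, and that nitrogen is the neighbour of both reacting atoms, B1 and C5. B1 carries three hydrogens, H1 among them, and a negative formal charge. C5 is a methylene end with two hydrogens, and N8 bears the positive formal charge.

As drawn, from left to right, this step is a hydride shift from boron to carbon in the Lewis adduct of a borane and an imine. The step starts from the Lewis adduct of the borane and the imine, and the B-N bond stays; the saddle point and the path are computed here for that adduct alone, in the gas phase.

The molecule on the left is neutral overall, with its two formal charges on adjacent atoms. The molecule on the right holds the same atoms and is drawn with no formal charges at all. H1-C5 forms, and B1-H1 breaks. C5-N8 drops to a single bond. On the right, B1 carries two hydrogens, and C5 carries three, as a methyl group on N8.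

For both reaction energies the reactant side's energy is taken off the product side's: a difference between the reactant and the product, each at its lowest located minimum; in this class one molecule becomes another; the geometries, the harmonic frequencies and the energies all come from one level, B3LYP-D3(BJ)/def2-SVP in the gas phase. This step's reaction energy: -29.6 kcal/mol in electronic energy, -27.7 kcal/mol with zero-point energy; the correction is +1.9 kcal/mol. With the count of molecules unchanged no vibration is won from free motion or lost to it; each vibration holds zero-point energy even at absolute zero, and the correction comes from how stiff the vibrations are on either side. Over 17,607 computed steps of every class in which one molecule becomes another (up to 26 non-hydrogen atoms), the median correction is 0.0 kcal/mol, four in five from -0.9 kcal/mol to +1.9 kcal/mol; where no class is known, the rule by the count of molecules adds nothing to the electronic reaction energy; keep a margin of 1.9 kcal/mol. In this class by itself 108 steps are counted: a median correction of +1.9 kcal/mol, with four in five from +1.1 kcal/mol to +2.8 kcal/mol; the step told here stands inside that range. On a further step of the class the estimate of the reaction energy with zero-point energy is its electronic reaction energy plus 1.9 kcal/mol, with a margin of 0.9 kcal/mol (how far that range reaches from its median: at least four in five of the counted steps stay within that margin); the margins told here describe the correction's spread, not the reaction energy's accuracy. On this step the rule by the count of molecules adds nothing: -29.6 kcal/mol against -27.7 kcal/mol computed, 1.9 kcal/mol apart, inside the count's margin of 1.9 kcal/mol. The class's rule on this step: -29.6 kcal/mol plus 1.9 kcal/mol gives -27.7 kcal/mol, which is the computed value to the tenth; on this step the class's rule is the closer of the two.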